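Which way round does formaldehyde add to the diene `[CH2:1]=[C:9](C)[C:8](=[CH2:3])C(=O)OC`, and how high is the barrier for each orientation?

Good question, and we can begin with what the drawing shows. The diene has two methylene ends, C1 and C3. C1 is attached to C9, which also carries a methyl group. C3 is attached to C8, which also carries the ester group. So the two inner carbons bear different groups, and the two ends of the diene are distinct. The partner, `[CH2:6]=[O:4]`, has carbon C6 doubly bonded to oxygen O4, and its two ends are distinct as well. That leaves two ways to lay one molecule across the other.

On path 2, C3-C6 forms and C1-O4 forms. On path 1 the pairing is swapped: C1-C6 forms and C3-O4 forms. Both paths share the remaining changes: C8-C9 rises to a double bond, while C3-C8, C1-C9 and C6-O4 each drop to a single bond. In labelled form, path 2 is `COC(=O)[C:8]([C:9](C)=[CH2:1])=[CH2:3].[CH2:6]=[O:4]>>COC(=O)[C:8]1=[C:9](C)[CH2:1][O:4][CH2:6][CH2:3]1`, and path 1 is `COC(=O)[C:8]([C:9](C)=[CH2:1])=[CH2:3].[CH2:6]=[O:4]>>COC(=O)[C:8]1=[C:9](C)[CH2:1][CH2:6][O:4][CH2:3]1`.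

What might one guess from the structures alone? The forecaster reasoned that formaldehyde would react through its electrophilic carbon C6. The forecaster reasoned that the barrier would depend mainly on how well the attacking diene end could supply electron density. It also thought that positive charge would build up in the rest of the diene and would need support. The methyl group on C9 should raise the density at C1 and should support charge on C9. The ester group on C8 should drain density from C3 and should oppose any charge on C8. Path 1 would then have C1 attacking C6 while O4 would close onto C3, and every substituent would pull the same way. Path 2 would have C3 attacking C6 from the deactivated end, and every substituent would work against that arrangement. The forecaster expected that path 1 would have the clearly lower barrier. It also guessed a definite size for the gap between the two paths.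

Unless something else is named, an energy here is an electronic energy at ωB97M-V/def2-TZVP on geometries from B3LYP-D3(BJ)/def2-SVP in the gas phase, and a barrier is counted from the separated molecules. The blind forecast that path 1 would have the lower barrier holds: the barrier in electronic energy above the separated molecules at ωB97M-V/def2-TZVP//B3LYP-D3(BJ)/def2-SVP in the gas phase on path 1, 17.8 kcal/mol, is lower than that on path 2, 21.8 kcal/mol. For the size of the gap, the blind forecast of 3.0 kcal/mol for the gap by which path 1 would lie below the other, both barriers taken in electronic energy above the separated molecules at ωB97M-V/def2-TZVP//B3LYP-D3(BJ)/def2-SVP in the gas phase, came out 1.0 kcal/mol too small, which counts as a hit. Path 1 is favoured over path 2, of the paths computed, and the barrier in electronic energy above the separated molecules at ωB97M-V/def2-TZVP//B3LYP-D3(BJ)/def2-SVP in the gas phase of path 1 lies 4.0 kcal/mol below that of path 2.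

Now let us look at the two saddle points themselves. The optimised structures have the forming bonds at 2.01 Å for C3-C6 and 2.11 Å for C1-O4 at the transition state of path 2, and at 2.08 Å for C1-C6 and 2.05 Å for C3-O4 at the transition state of path 1. To follow the progress of each bond, keep in mind that the bond orders are of Wiberg's kind, in the IAO basis, at B3LYP-D3(BJ)/def2-SVP. C3-C6 has made 47% of its change in bond order at the transition state of path 2, and C1-O4 has made 31% of its change in bond order. Put as a single statement, at the transition state of path 2, C1-O4 is less advanced than C3-C6. On the other path, C1-C6 has made 43% of its change in bond order at the transition state of path 1, and C3-O4 has made 33% of its change in bond order. As for where the saddle points lie along the way, the transition state is early in both paths.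

What about the products, measured from the starting molecules? The reaction energy in electronic energy between the separate, relaxed molecules of the two sides at ωB97M-V/def2-TZVP//B3LYP-D3(BJ)/def2-SVP in the gas phase on path 2, -36.8 kcal/mol, and that on path 1, -36.1 kcal/mol, are about the same. Finally, we can read the barriers from the energies of the geometry step itself: the barrier in electronic energy above the separated molecules at B3LYP-D3(BJ)/def2-SVP in the gas phase on path 2, 15.7 kcal/mol, is higher than that on path 1, 12.3 kcal/mol.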